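Here is the step, and I want you to begin with the groups on the atoms that must meet: `C/[N:2]=[CH:8]/[CH-:6][N+:9]#[C:4]c1ccccc1F>>C[n:2]1[cH:8][cH:6][n:9][c:4]1-c1ccccc1F`. What sits on those atoms? N2 carries a methyl group and stands in a double bond to C8. C4 carries a benzene ring, with fluorine on the ring carbon next to the point of attachment, and stands in a triple bond to N9. The chain between them runs through C8, then C6 with a formal negative charge, then N9 with a formal positive charge. What has to happen? The new bond C4-N2 forms, and the two ends of that chain are joined. Now count the ring in the product, `C[n:2]1[cH:8][cH:6][n:9][c:4]1-c1ccccc1F`: five atoms, N2, C8, C6, N9 and C4. The formal charges of the reactant are gone from this drawing.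

The step drawn here, read from left to right, is a ring closure of a C-imidoyl nitrile ylide to an imidazole.

The saddle point and the minima on both sides were optimised at B3LYP-D3(BJ)/def2-SVP in gas phase, and every other level here is a single point on those geometries. You now have three open questions. How high is the barrier at the geometry's own level? What do the other levels give on the same structures? And how far does each of them stand from the geometry's own level?

Energies are given in electronic energy at B3LYP-D3(BJ)/def2-SVP in the gas phase and a barrier is counted from the reactant at its lowest located minimum, unless something else is named. For this step the calculation gives a 2.3 kcal/mol barrier above the reactant at its lowest located minimum, in electronic energy at B3LYP-D3(BJ)/def2-SVP in the gas phase.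

Now keep the structures and change the level. The single points on the same saddle point and minima bring a 5.3 kcal/mol barrier above the reactant at its lowest located minimum, in electronic energy at B3LYP/6-31G(d)//B3LYP-D3(BJ)/def2-SVP in the gas phase. And the third level? There you find a 3.7 kcal/mol barrier above the reactant at its lowest located minimum, in electronic energy at ωB97M-V/def2-TZVP//B3LYP-D3(BJ)/def2-SVP in the gas phase.

What about the two ends of the step, the open chain and the closed ring? Between them stands a reaction energy of -59.2 kcal/mol between the reactant and the product, each at its lowest located minimum, in electronic energy at B3LYP-D3(BJ)/def2-SVP in the gas phase. The same pair of minima carries a reaction energy of -54.9 kcal/mol between the reactant and the product, each at its lowest located minimum, in electronic energy at B3LYP/6-31G(d)//B3LYP-D3(BJ)/def2-SVP in the gas phase. The third level brings a reaction energy of -66.4 kcal/mol between the reactant and the product, each at its lowest located minimum, in electronic energy at ωB97M-V/def2-TZVP//B3LYP-D3(BJ)/def2-SVP in the gas phase.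

So how far does each level stand from the geometry's own for the barrier? Take them in the same order as before. In electronic energy in the gas phase, the change from B3LYP-D3(BJ)/def2-SVP to B3LYP/6-31G(d)//B3LYP-D3(BJ)/def2-SVP raises the barrier, counted from the reactant at its lowest located minimum, by 3.0 kcal/mol. Then comes the third level: in electronic energy in the gas phase, the change from B3LYP-D3(BJ)/def2-SVP to ωB97M-V/def2-TZVP//B3LYP-D3(BJ)/def2-SVP raises the barrier, counted from the reactant at its lowest located minimum, by 1.4 kcal/mol.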